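The forecaster thought first of a carbon shifting from nitrogen to oxygen. The drawn reactant is `C[N@H+:6]([O-:5])[CH2:7]O`. N6 carries a formal positive charge and a hydrogen, O5 carries the formal negative charge, and C7 is a methylene carbon that also bears a hydroxyl group. The drawn product is `C[NH:6][O:5][CH2:7]O`, without formal charges. Between the two pictures C7-N6 breaks and C7-O5 forms. N6 and O5 are bonded to each other on both sides, so the three reacting atoms make a ring of three atoms at the saddle point.

The forecaster pictured C7 at the saddle point as partly released by nitrogen and only partly held by oxygen, and it reasoned that such a carbon would look like a carbocation. The forecaster argued that the lone pair of the neighbouring hydroxyl oxygen would feed into this carbon and should make the partial bonds cheaper. It reasoned that the nitrogen would give up the carbon readily, and it thought the negatively charged oxygen would be a strong nucleophile toward that carbon. Against this, the forecaster judged that a shift inside so small a ring should still cost something, and its guess for the barrier was expected to reflect both effects. On the geometry, the forecaster reasoned that both partial bonds would hang on the same short nitrogen-oxygen bond, so that they should come out alike in length. It expected the breaking bond to be somewhat the shorter of the two. The forecaster concluded that a saddle point with such lengths would be central.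

Now the geometry from the calculation. The saddle point shows C7-O5 at 1.96 Å and C7-N6 at 1.96 Å at the transition state. A word on definitions comes next: charges are IAO charges and bond orders are Wiberg bond orders in the IAO basis, at B3LYP-D3(BJ)/def2-SVP on the data set's geometries. The calculation gives C7-O5 with a bond order of 0.35 at the transition state and C7-N6 with a bond order of 0.36. On how far each bond has come: C7-O5 has made 31% of its change in bond order, and C7-N6 has made 57% of its change in bond order. In the calculation, at the transition state, C7-N6 is further along than C7-O5. For the pair as a whole, on average the two forming and breaking bonds stand at 44% of their change in bond order at the transition state. The charges on the three ring atoms are also at hand: the calculation gives N6 with a charge of -0.14 e, C7 with a charge of 0.17 e and O5 with a charge of -0.63 e.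

The remaining question is how high the saddle point stands. A convention for the energies: unless something else is named, an energy here is an electronic energy at B3LYP-D3/TZVP in the gas phase, and a barrier is counted from the reactant as the data set optimised it on its own. The energies are the RGD1 data set's own, at B3LYP-D3/TZVP; the set assigned the saddle point to this reaction with a trained classifier and reports no path followed from it at a DFT level; bond orders and charges are ours, at B3LYP-D3(BJ)/def2-SVP on the data set's geometries. For the forward direction the calculation gives a barrier of 56.0 kcal/mol in electronic energy at B3LYP-D3/TZVP in the gas phase (above the reactant as the data set optimised it on its own). Between the two sides it gives a reaction energy of -12.2 kcal/mol in electronic energy at B3LYP-D3/TZVP in the gas phase (between the molecules of the two sides, each as the data set optimised it on its own). For the way back it gives a reverse barrier of 68.2 kcal/mol in electronic energy at B3LYP-D3/TZVP in the gas phase (above the product as the data set optimised it on its own).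

That leaves the guesses, one at a time. On the forming bond: the blind forecast of 2.05 Å for C7-O5 at the transition state came out 0.09 Å too long, which counts as a hit. On the breaking bond: the forecast of 1.95 Å for C7-N6 came out 0.01 Å too short, which counts as a hit. On the character of the saddle point: the blind forecast that the transition state would be central holds: the saddle point is central. On the energy: the blind forecast of 28.0 kcal/mol for the barrier in electronic energy at B3LYP-D3/TZVP in the gas phase (above the reactant as the data set optimised it on its own) came out 28.0 kcal/mol too low.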